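`Cl[C:5]#[N+:4][O-:9].COC(=O)[C:3](SC)=[CH2:1]`

Look at the bonds that have to change before you think about any number. C5-C3 forms and O9-C1 forms. Those are the two new bonds. In the drawn structures C5-N4 drops to a double bond and C3-C1 drops to a single bond. The whole step is `Cl[C:5]#[N+:4][O-:9].COC(=O)[C:3](SC)=[CH2:1]>>COC(=O)[C@@:3]1(SC)[C:5](Cl)=[N:4][O:9][CH2:1]1`.

Who brings what? The three-atom partner `Cl[C:5]#[N+:4][O-:9]` carries a chlorine on C5, a positive formal charge on N4 and a negative one on O9. The alkene `COC(=O)[C:3](SC)=[CH2:1]` has a methylene end, C1, while C3 bears both the methylthio group and the methyl ester group. C5 joins C3, O9 joins C1, and so a ring closes: the product `COC(=O)[C@@:3]1(SC)[C:5](Cl)=[N:4][O:9][CH2:1]1` holds a ring of five atoms, with C3 as a carbon that carries four different neighbours.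

What does the saddle point look like? The reacting atoms C5, N4, O9, C1 and C3 form a ring of five atoms there, with the ester carbonyl group s-cis to the reacting C3-C1 double bond. The saddle point and the minima on both sides of it were optimised at B3LYP-D3(BJ)/def2-SVP, and every other level you meet below is a single point on those geometries.

Now you can ask the question that needs an energy: how high is the climb from the two separate molecules to this saddle point? A word on convention comes in here: unless something else is named, an energy here is an electronic energy at B3LYP-D3(BJ)/def2-SVP in the gas phase, and a barrier is counted from the separated molecules. For this step the calculation finds a barrier in electronic energy above the separated molecules at B3LYP-D3(BJ)/def2-SVP in the gas phase that comes to 5.0 kcal/mol.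

What does the same quantity come to with another basis set under the same functional? You then read a barrier in electronic energy above the separated molecules at B3LYP-D3(BJ)/def2-TZVP//B3LYP-D3(BJ)/def2-SVP in the gas phase that comes to 8.3 kcal/mol. As for the shift, set against B3LYP-D3(BJ)/def2-SVP, B3LYP-D3(BJ)/def2-TZVP//B3LYP-D3(BJ)/def2-SVP raises the barrier, counted from the separated molecules, by 3.3 kcal/mol, both in electronic energy in the gas phase.

And with the other functional and its own basis set? Here the single points yield a barrier in electronic energy above the separated molecules at M06-2X/6-31G(d)//B3LYP-D3(BJ)/def2-SVP in the gas phase that comes to 9.4 kcal/mol. Set against B3LYP-D3(BJ)/def2-SVP, M06-2X/6-31G(d)//B3LYP-D3(BJ)/def2-SVP raises the barrier, counted from the separated molecules, by 4.4 kcal/mol, both in electronic energy in the gas phase.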